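The 4-bromophenyl member: `C[C@@:5]1(c2ccc(Br)cc2)[CH2:4][C:9](=O)[O:1]1>>C[C:5](c1ccc(Br)cc1)=[CH2:4].O=[C:9]=[O:1]`. The propyl member: `CCC[C@@:5]1(C)[CH2:4][C:9](=O)[O:1]1>>CCC[C:5](C)=[CH2:4].O=[C:9]=[O:1]`.

Read from left to right, both reactions drawn here are of one class: each is a loss of carbon dioxide from a beta-lactone ([2+2] cycloreversion to an alkene).

Single change: the group on C5, a 4-bromophenyl group in the 4-bromophenyl member and a propyl group in the propyl member. The rest of the two drawings is identical, atom for atom. Each reactant is a beta-lactone, a four-membered ring of one oxygen and three carbons. Going round the ring: O1 is bonded to C9, the carbonyl carbon, which carries the exocyclic oxygen; C9 to C4, a methylene carbon; C4 to C5; C5 back to O1. C5 is quaternary: besides C4 and O1 it holds a methyl group, present in both members, and the varied group. So the changed group sits directly on a reacting atom, one that loses a bond. In the 4-bromophenyl member a benzene ring carbon is bonded straight to C5, with the bromine para to that bond. In the propyl member C5 holds the end carbon of an unbranched three-carbon chain.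

Both reactions break the same two bonds, C4-C9 and C5-O1, and join no new pair of atoms. C4-C5 rises to a double bond, and O1-C9 rises to a double bond. The ring is gone: C9 ends up with both oxygens as carbon dioxide, and C4 and C5 end as a terminal alkene, methylene at C4, with C5 holding the methyl and the varied group.

The energies in both media rest on the geometries optimised in the gas phase; a barrier means, for both members, the height above the reactant at its lowest located minimum; gaps of 1.0 kcal/mol or less are left uncalled; electronic energy and the level B3LYP-D3(BJ)/def2-SVP apply to every barrier here.

The 4-bromophenyl member comes to a barrier of 30.7 kcal/mol in the gas phase, the propyl member to one of 33.5 kcal/mol, a gap of 2.8 kcal/mol with the 4-bromophenyl member as the lower.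

In a conductor-like polarizable continuum model of toluene one finds a barrier of 27.3 kcal/mol for the 4-bromophenyl member and of 31.1 kcal/mol for the propyl member: the 4-bromophenyl member has the lower barrier, by 3.8 kcal/mol.

The barriers move by -3.4 kcal/mol for the 4-bromophenyl member and by -2.4 kcal/mol for the propyl member between the gas phase and the conductor-like model of toluene; the gap between the two, counted as the propyl member's barrier less the 4-bromophenyl member's, changes from +2.8 kcal/mol to +3.8 kcal/mol, by 1.0 kcal/mol.

For the 196 pairs counted in this class, which 106 reactions make up, by size, the median move is 2.2 kcal/mol for a barrier and 0.8 kcal/mol for a gap, and eight gaps of ten move by 1.6 kcal/mol or less; of the 151 pairs whose gap is called in the gas phase, the order in the conductor-like model of toluene is the same in 145, the reverse in none and too close to call in 6; this pair is among those counted.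

As for a further pair of this class, the estimate of the gap in the conductor-like model of toluene is the gap in the gas phase, to within 1.6 kcal/mol in eight cases of ten; against a gap's 0.8 kcal/mol, a barrier's own median move is 2.2 kcal/mol: twice as much or more; the 1.6 kcal/mol comes from the spread of the gaps' moves and says nothing of the error of the continuum model.

Here the gap moves by 1.0 kcal/mol, which is within the allowance of 1.6 kcal/mol; the order of the two holds, with the 4-bromophenyl member the lower in the gas phase as in the conductor-like model of toluene.

How often such an estimate holds was counted on some computed cases of the class; for further cases it may hold less often.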